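`CCOc1cccc[c:4]1[O:8][C:7](C)=[S:3]`

The bonds that have to be made and broken are C4-S3, which forms, and C4-O8, which breaks, as drawn in `CCOc1cccc[c:4]1[O:8][C:7](C)=[S:3]>>CCOc1cccc[c:4]1[S:3][C:7](C)=[O:8]`. The step drawn here, read from left to right, is a 1,3 shift of an aryl group from oxygen to sulfur in O-aryl thiono compounds. On the left stands a thiono ester: the carbon C7 carries a methyl group, a double bond to S3 and a single bond to O8, and O8 links C7 to C4, a carbon of a benzene ring. On the right stands its isomer, a thioester, in which S3 links C7 to C4 and O8 is bound to C7 alone. Between the two drawings O8-C7 rises to a double bond and C7-S3 drops to a single bond. C4 is a ring carbon with no hydrogen, and one of its two ring neighbours carries an ethoxy group, which places that group ortho to the reacting position. The other ring neighbour of C4 carries a hydrogen. The ring has no further substituent, and neither molecule carries a formal charge. One set of geometries, optimised at B3LYP-D3(BJ)/def2-SVP, serves both levels; all energies are electronic energies in the gas phase; by reaction energy is meant the difference between the reactant and the product, each at its lowest located minimum. For this step the calculation gives a reaction energy of -12.0 kcal/mol at B3LYP-D3(BJ)/def2-SVP and of -13.2 kcal/mol at ωB97M-V/def2-TZVP; the shift is -1.2 kcal/mol. For this class (253 counted steps), shifts run from -1.9 kcal/mol to -1.0 kcal/mol in eight cases of ten, with a median of -1.4 kcal/mol; this step, one of those counted, lies inside that span. Given a further step of the class, the estimate of the reaction energy at ωB97M-V/def2-TZVP is the value at B3LYP-D3(BJ)/def2-SVP less 1.4 kcal/mol, give or take 0.5 kcal/mol, that span's farthest reach from its median; such a margin covers the move from one level to the other and says nothing of the error left at the second. For this step the rule yields -12.0 kcal/mol less 1.4 kcal/mol, that is -13.4 kcal/mol; the value computed at ωB97M-V/def2-TZVP is -13.2 kcal/mol; the difference, 0.2 kcal/mol, is inside the margin; without the median shift the two values lie 1.2 kcal/mol apart.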